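`C=[N:3][CH:9]=C.C[C:2](N)=[O:7]`

Which of the bonds C2-N3, O7-C9, C9-N3 and C2-O7 have to be made or broken in `C=[N:3][CH:9]=C.C[C:2](N)=[O:7]>>C=[N:3][C:2](C)(N)[O:7][CH:9]=C`? The bonds that change in this step: a carbon-nitrogen bond forms, a carbon-oxygen bond forms, a carbon-nitrogen bond breaks and a carbon-oxygen double bond becomes a single bond; the members of its class, steps that start from two molecules, drawn from a public data set and recomputed here, share this pattern. For the class it counts which bonds change and which of them share an atom, nothing else in the molecules; no member has more than 10 non-hydrogen atoms.

What are the two molecules? One, `C=[N:3][CH:9]=C`, is an open chain of four heavy atoms: a methylene end is double-bonded to N3, N3 is single-bonded to C9, and C9, which bears one hydrogen, is double-bonded to a further methylene end. The other, `C[C:2](N)=[O:7]`, is acetamide: C2 bears a methyl group and an amino group and is double-bonded to O7.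

How do the labelled atoms exchange partners? C9-N3 breaks, C2-N3 forms, O7-C9 forms, and C2-O7 drops to a single bond, all in the same step.

What shape do the reacting atoms take? At the saddle point C2, N3, C9 and O7 form a ring of four atoms.

What is new in the product, `C=[N:3][C:2](C)(N)[O:7][CH:9]=C`? The two molecules are now one. C2 bears four single bonds, to its methyl group, its amino group, N3 and O7, and O7 links C2 to C9.

In this class two molecules meet at the saddle point; its barriers here are measured from the separated molecules, at B3LYP-D3(BJ)/def2-SVP, on that level's own geometries and harmonic frequencies, each gas ideal at 1 atm, 298.15 K. Three terms lead from the electronic barrier to the free energy of activation: zero-point energy, thermal enthalpy, and minus the temperature times the entropy, each as a change. In free energy the barrier of this step reads 79.0 kcal/mol, in electronic energy 64.3 kcal/mol: they differ by the correction, +14.7 kcal/mol. Two molecules become one unit at the saddle point, so free motion turns into vibration: the entropy term alone comes to +15.1 kcal/mol. Four in five of 120 counted steps of the class show a correction from +11.8 kcal/mol to +15.4 kcal/mol, median +14.0 kcal/mol; this step's correction lies inside that range. The rule to carry over: electronic barrier plus 14.0 kcal/mol gives the barrier in free energy, within 2.2 kcal/mol for at least four in five counted steps. This step's own sum, 78.3 kcal/mol, misses the computed 79.0 kcal/mol by 0.7 kcal/mol: inside the margin.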